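The cyclopropyl member: `[N-:4]=[N+:2]=[O:7].C1CC1[CH:8]=[CH2:5]>>C1CC1[C@@H:8]1[N:4]=[N:2][O:7][CH2:5]1`. The trimethylsiloxy member: `[N-:4]=[N+:2]=[O:7].C[Si](C)(C)O[CH:8]=[CH2:5]>>C[Si](C)(C)O[C@@H:8]1[N:4]=[N:2][O:7][CH2:5]1`. As drawn, from left to right, either reaction is a 1,3-dipolar cycloaddition of nitrous oxide to an alkene.

In both members the partner that stays the same is nitrous oxide, a chain of three atoms, N4, N2 and O7, drawn with a formal minus charge on N4 and a formal plus charge on N2. It meets an alkene with a terminal methylene carbon, C5, double-bonded to C8, which carries one hydrogen and the group. Two new bonds form, O7-C5 and N4-C8, one at each end of the chain and one at each end of the alkene. O7-N2 drops to a single bond, C5-C8 drops to a single bond, and nothing comes apart as drawn. The formal charges are gone from the drawn product.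

The one change is the group on C8, an atom that gains a bond. In the cyclopropyl member a three-membered carbon ring is joined to C8 through one ring carbon. In the trimethylsiloxy member an oxygen sits on C8, and that oxygen carries a silicon with three methyl groups. C5 bears two hydrogens in both. Each product is a five-membered ring of C8, N4, N2, O7 and C5, with a double bond between N4 and N2, and with the group of its member still on C8.

The numbers compared are electronic energies in the gas phase; a gap is called only where it is larger than 1.0 kcal/mol; the two barriers have the same kind of zero: the separated molecules; each structure is the one optimised at B3LYP-D3(BJ)/def2-SVP, whatever the level of its energy. At B3LYP/def2-SVP one finds a barrier of 29.4 kcal/mol for the cyclopropyl member and of 31.4 kcal/mol for the trimethylsiloxy member: the cyclopropyl member has the lower barrier, by 2.0 kcal/mol. The barriers at B3LYP-D3(BJ)/def2-SVP are 24.8 kcal/mol for the cyclopropyl member and 25.8 kcal/mol for the trimethylsiloxy member, a gap of 1.0 kcal/mol: too close to call. With the change of level the cyclopropyl member's barrier moves by -4.6 kcal/mol and the trimethylsiloxy member's by -5.6 kcal/mol; with its sign, as the trimethylsiloxy member's barrier less the cyclopropyl member's, the gap reads +2.0 kcal/mol and then +1.0 kcal/mol: a move of 1.0 kcal/mol. Taking the counted pairs of the class together, 107 pairs of 124 reactions, barriers move by 5.6 kcal/mol in the median, gaps by 0.3 kcal/mol, each taken without its sign; in eight of ten pairs the gap moves by 0.8 kcal/mol at most; where the gap is called at B3LYP/def2-SVP, in 55 pairs, the order holds at B3LYP-D3(BJ)/def2-SVP in 50, turns in none and is too close to call in 5; this pair is among those counted. When a further pair of the class is taken up, take the gap at B3LYP/def2-SVP as the estimate of the gap at B3LYP-D3(BJ)/def2-SVP, usually to within 0.8 kcal/mol; a single barrier is another matter: its median move, 5.6 kcal/mol, is at least twice the gap's, 0.3 kcal/mol; these numbers leave aside how near either level comes to the truth. This pair's gap moves by 1.0 kcal/mol, beyond the allowance of 0.8 kcal/mol; the cyclopropyl member has the lower barrier at B3LYP/def2-SVP; at B3LYP-D3(BJ)/def2-SVP the two are too close to call.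

How often such an estimate holds was counted on some computed cases of the class; for further cases it may hold less often.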